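Consider `Clc1cccc(/[CH:9]=[CH:5]/[CH2:4][O:7][CH:8]=[CH2:2])c1>>Clc1cccc([C@@H:9]([CH2:2][CH:8]=[O:7])[CH:5]=[CH2:4])c1`. On the left stands an ether whose oxygen, O7, carries two different carbon chains. On one side O7 is bonded to C8, a vinyl carbon whose double bond ends in the terminal methylene C2. On the other side O7 is bonded to C4, a methylene group joined to C5, and C5 is double-bonded to C9. C9 bears a hydrogen and the aromatic ring, which has a chlorine atom meta to that attachment. The double bond between C5 and C9 is drawn trans, with the ring and C4 on opposite sides. The substrate is thus an allyl vinyl ether with an aryl group at the allyl terminus, and the reacting atoms read as one unbroken chain: C2, C8, O7, C4, C5, C9. The aromatic ring and its chlorine atom lie outside that chain.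

Setting the two sides of the arrow next to each other shows which bonds must change. The ends of the chain are joined: the new bond C2-C9 forms. O7-C4 breaks in the same step, and this opens the ether on its allylic side. C8-O7 rises to a double bond, which gives the aldehyde group. C4-C5 rises to a double bond, which gives a vinyl group with C4 as its terminal methylene. C2-C8 drops to a single bond, and C5-C9 drops to a single bond. This is the bond reorganisation of a Claisen rearrangement. In the product C9 carries four different groups, namely the aromatic ring, a hydrogen, the methylene C2 and the vinyl group at C5, and it is drawn as a stereocentre. At the saddle point the reacting atoms form a ring of six atoms, with a boat shape.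

How high is the barrier to this reorganisation? Energies are electronic, at B3LYP-D3(BJ)/def2-SVP; the barrier is counted from the minimum at the reactant end of the path; each number in a solvent rests on single points at the gas-phase geometries and is set against the gas phase; 0.5 kcal/mol or less counts as about the same. For this step the calculation gives a barrier of 30.6 kcal/mol in the gas phase. Acetonitrile lowers the barrier by 1.5 kcal/mol in the conductor-like model and lowers it by 0.9 kcal/mol in SMD. Toluene lowers the barrier by 0.8 kcal/mol in the conductor-like model and lowers it by 0.5 kcal/mol in SMD: the second counts as about the same as in the gas phase. In the conductor-like model the barrier comes out 0.7 kcal/mol lower in acetonitrile than in toluene. By charge is meant the IAO charge. The labelled atoms are C2, C8, O7, C4, C5 and C9 of the drawn chain: at them C2-C9 forms, O7-C4 breaks, C8-O7 and C4-C5 rise to double bonds, and C2-C8 and C5-C9 drop to single bonds. The labelled atoms bear 0.18 e more charge, whatever its sign, at the transition state than at the reactant end of the path. Of every 100 steps computed alike whose labelled atoms bear over 0.10 e more charge, signs aside, at the transition state, acetonitrile in the conductor-like model lowers the barrier in 64, leaves it about the same in 21 and raises it in 15: this step is one of the 64 with the lower barrier; in SMD acetonitrile lowers this step's barrier.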